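`c1ccc([N+:1](=[CH2:9])[O-:8])cc1.C[C:2]#[C:5]Br`

Start with what is drawn. Both members use the same alkyne, `C[C:2]#[C:5]Br`, with a methyl group on C2 and a bromine on C5. Its partner is a nitrone: a methylene carbon C9 double-bonded to a positive nitrogen N1, which also carries a negative oxygen O8. The one change is the group on N1, phenyl in `[CH2:9]=[N+:1]([O-:8])c1ccccc1` and ethyl in `[CH2:9]=[N+:1]([O-:8])CC`. N1 gains no new bond, but it stands right next to C9 and O8, the two nitrone atoms that do. C9-C2 forms, O8-C5 forms, C2-C5 drops from a triple to a double bond, and C9-N1 drops to a single bond. That closes a ring of five atoms, drawn for the phenyl case as `CC1=C(Br)ON(c2ccccc2)C1`.

The forecaster reasoned that an ethyl group would push electron density into the dipole without conjugating. It expected the ethyl group to lose nothing on the way to the transition state. It thought that a phenyl group would conjugate with the nitrogen-carbon double bond and would stabilise the starting material. It reasoned that N1 would pyramidalise as the new bonds formed, and that this conjugation would weaken. Part of that stabilisation would then be paid back at the transition state. The phenyl group should also make the dipole a poorer donor toward the alkyne. The forecaster concluded that the ethyl member would have the lower barrier and that a definite gap would separate the two.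

Now the energies. Unless something else is named, an energy here is an electronic energy at ωB97M-V/def2-TZVP on geometries from B3LYP-D3(BJ)/def2-SVP in the gas phase, and a barrier is counted from the separated molecules. The blind forecast that the ethyl member would have the lower barrier does not hold: the barrier in electronic energy above the separated molecules at ωB97M-V/def2-TZVP//B3LYP-D3(BJ)/def2-SVP in the gas phase for the ethyl member, 14.9 kcal/mol, is higher than that for the phenyl member, 11.6 kcal/mol. As for the size of the gap, the blind forecast of 2.0 kcal/mol for the gap by which the ethyl member would lie below the other, both barriers taken in electronic energy above the separated molecules at ωB97M-V/def2-TZVP//B3LYP-D3(BJ)/def2-SVP in the gas phase, came out 5.3 kcal/mol too large. Read from one member to the other, the barrier in electronic energy above the separated molecules at ωB97M-V/def2-TZVP//B3LYP-D3(BJ)/def2-SVP in the gas phase of the phenyl member lies 3.3 kcal/mol below that of the ethyl member.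

Now the transition states, starting beside the changed group. C9 is bonded to N1, and the new bond at that end is C9-C2. Here C9-C2 at the transition state of the phenyl member, 2.28 Å, is longer than that bond at the transition state of the ethyl member, 2.23 Å. O8 is also bonded to N1, and the new bond at the oxygen end is O8-C5. At that end, O8-C5 at the transition state of the phenyl member, 2.18 Å, is longer than that bond at the transition state of the ethyl member, 2.14 Å.

How far has each bond come? By bond order is meant the Wiberg bond order in the IAO basis, at B3LYP-D3(BJ)/def2-SVP. In the phenyl case, C9-C2 and O8-C5 are about equally far along at the transition state of the phenyl member. The ethyl case reads this way: at the transition state of the ethyl member, C9-C2 and O8-C5 are about equally far along. Across the pair, the two members are about the same in the mean share of their change in bond order that the two forming bonds have made and the synchronicity, all at the transition state. On the position along the path, the transition state is early in both members.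

Now the far end of the step, the finished rings. The reaction energy in electronic energy between the separate, relaxed molecules of the two sides at ωB97M-V/def2-TZVP//B3LYP-D3(BJ)/def2-SVP in the gas phase for the ethyl member, -53.4 kcal/mol, is higher than that for the phenyl member, -56.2 kcal/mol.

One more look goes to the method that built the geometries, where the barrier in electronic energy above the separated molecules at B3LYP-D3(BJ)/def2-SVP in the gas phase for the phenyl member, 7.0 kcal/mol, is lower than that for the ethyl member, 10.2 kcal/mol.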